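`C[N-:4][N+:6]#[C:5]C(F)(F)F.OC[C:7]#[CH:8]`

Start with the ring of five atoms in which the bonds change. You can pick its members out of the two molecules: N4, N6 and C5 come from `C[N-:4][N+:6]#[C:5]C(F)(F)F`, C7 and C8 from `OC[C:7]#[CH:8]`. What holds the ring open? Two gaps, one at each end of the chain N4, N6, C5, and each gap has to be bridged by one end of the triple bond between C7 and C8.

Now look at the groups on those atoms. C7 carries the hydroxymethyl group and C8 carries a hydrogen. C5 carries the trifluoromethyl group and N4 carries the methyl group. You can join the ends in two ways, and there is your fork.

On the substituted carbon at nitrogen path, drawn as `C[N-:4][N+:6]#[C:5]C(F)(F)F.OC[C:7]#[CH:8]>>C[n:4]1[n:6][c:5](C(F)(F)F)[cH:8][c:7]1CO`, C5-C8 and N4-C7 form. The hydroxymethyl group then stands on the ring carbon bonded to N4, as you can read from `Cn1nc(C(F)(F)F)cc1CO`. On the substituted carbon at carbon path, drawn as `C[N-:4][N+:6]#[C:5]C(F)(F)F.OC[C:7]#[CH:8]>>C[n:4]1[n:6][c:5](C(F)(F)F)[c:7](CO)[cH:8]1`, C5-C7 and N4-C8 form. Here the hydroxymethyl group stands on the ring carbon bonded to C5, as `Cn1cc(CO)c(C(F)(F)F)n1` shows you.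

To follow the bonds you need a yardstick: bond orders are Wiberg bond orders in the IAO basis, at B3LYP-D3(BJ)/def2-SVP. Both paths make two new bonds from the same pair of molecules, so you can put the same questions to each. How far have the new bonds come at the transition state, and do they keep pace? Which path has the lower barrier? Which product lies lower?

Take the substituted carbon at nitrogen path to its transition state. There, C5-C8 stands at 20% of its change in bond order at the transition state of the substituted carbon at nitrogen path, and N4-C7 stands at 10% of its change in bond order. This saddle point has a synchronicity of 0.65 at the transition state of the substituted carbon at nitrogen path.

Now go to the other path, again at its transition state. C5-C7 stands at 16% of its change in bond order at the transition state of the substituted carbon at carbon path, and N4-C8 stands at 15% of its change in bond order. That saddle point has a synchronicity of 0.97 at the transition state of the substituted carbon at carbon path.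

How high are the two transition states? Before any height, one convention: unless something else is named, an energy here is an electronic energy at ωB97M-V/def2-TZVP on geometries from B3LYP-D3(BJ)/def2-SVP in the gas phase and a barrier is counted from the separated molecules. For the two barriers, going from the substituted carbon at nitrogen path to the substituted carbon at carbon path raises the barrier in electronic energy above the separated molecules at ωB97M-V/def2-TZVP//B3LYP-D3(BJ)/def2-SVP in the gas phase by 1.8 kcal/mol, from 5.4 kcal/mol to 7.2 kcal/mol. With that gap on the board, the substituted carbon at nitrogen path is favoured over the substituted carbon at carbon path, of the paths computed.

What sets the two transition states apart? Begin with their position on the path. The transition state is early in both paths, and the mean share of their change in bond order that the two forming bonds have made at the transition state of the substituted carbon at nitrogen path, 15%, and that at the transition state of the substituted carbon at carbon path, 15%, are about the same.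

Then turn to the balance between the two new bonds. The synchronicity at the transition state of the substituted carbon at nitrogen path, 0.65, is smaller than that at the transition state of the substituted carbon at carbon path, 0.97. At the transition state of the substituted carbon at carbon path, C5-C7 and N4-C8 are about equally far along.

What of the two products you read off the drawings? The reaction energy in electronic energy between the separate, relaxed molecules of the two sides at ωB97M-V/def2-TZVP//B3LYP-D3(BJ)/def2-SVP in the gas phase on the substituted carbon at carbon path, -118.5 kcal/mol, is higher than that on the substituted carbon at nitrogen path, -120.6 kcal/mol.

One more pair of barriers remains. The barrier in electronic energy above the separated molecules at B3LYP-D3(BJ)/def2-SVP in the gas phase on the substituted carbon at carbon path, 2.5 kcal/mol, is higher than that on the substituted carbon at nitrogen path, -2.3 kcal/mol.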